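Two bonds to make and two to cut down in `O=[C:4]=[CH:1]F.CC(Cl)=[C:5]=[O:7]>>C/C(Cl)=[C:5]1/[C@H:1](F)[C:4](=O)[O:7]1`: C1-C5 and C4-O7 form, while C1-C4 and C5-O7 each drop to a single bond. Nothing breaks outright, and every atom of both starting molecules stays in the product. The step drawn here, read from left to right, is a [2+2] cycloaddition of two ketenes to a 4-alkylidene beta-lactone (the diketene type).

One molecule is fluoroketene, `O=[C:4]=[CH:1]F`. Its two adjacent double bonds run from the unlabelled oxygen through C4 to C1. C1 is the terminal carbon and carries one hydrogen and one fluorine. C4 is the middle carbon and has no substituent, only its two double bonds.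

The other molecule is chloro(methyl)ketene, `CC(Cl)=[C:5]=[O:7]`. Here the terminal carbon is unlabelled and carries a methyl group and a chlorine, and its double bond runs to C5. C5 is the middle carbon, and O7 is the ketene oxygen, doubly bonded to C5.

The new bonds pair the two ketenes crosswise: C1, the terminal carbon of fluoroketene, joins the middle carbon C5 of the other molecule, and the middle carbon C4 joins the oxygen O7.

The product, `C/C(Cl)=[C:5]1\[O:7][C:4](=O)[C@H:1]1F`, has one new four-membered ring, running C1, C4, O7, C5 and back to C1. C1 now bears hydrogen, fluorine and two ring carbons, and is drawn as a stereocentre. C4 keeps its unlabelled oxygen as a ring carbonyl group. O7 is the ring oxygen, and C5 keeps its double bond to the carbon with the methyl group and the chlorine, now outside the ring.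

Electronic energies in the gas phase, barriers from the separated molecules; both levels on geometries from B3LYP-D3(BJ)/def2-SVP. At M06-2X/def2-TZVP this step's barrier is 11.9 kcal/mol, at ωB97M-V/def2-TZVP 11.2 kcal/mol: a move by -0.7 kcal/mol. Its class, 266 steps computed alike, has a median of -0.9 kcal/mol for that change, with eight of ten from -1.8 kcal/mol to -0.3 kcal/mol: this step lies inside that span. What to allow for on a next step of this class computed alike: 0.9 kcal/mol around the barrier at M06-2X/def2-TZVP with the class's median added, as in eight of ten or more of these steps. This step's own sum, 11.0 kcal/mol, misses its barrier at ωB97M-V/def2-TZVP by 0.2 kcal/mol: within the allowance.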